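`[N-:3]=[N+:5]=[O:1].COC(=O)O[CH:6]=[CH2:7]>>COC(=O)O[C@@H:6]1[O:1][N:5]=[N:3][CH2:7]1`

`[N-:3]=[N+:5]=[O:1].C1CC1[CH:6]=[CH2:7]>>C1CC1[C@@H:6]1[O:1][N:5]=[N:3][CH2:7]1`

The two reactions shown share their class: either one, taken from left to right as drawn, is a 1,3-dipolar cycloaddition of nitrous oxide to an alkene.

Nitrous oxide stands on the left-hand side of both reactions, drawn as the chain N3, N5, O1, beside an alkene whose double bond joins C6 to the methylene carbon C7. The right-hand side of both holds a single molecule, built on a five-membered ring of the atoms C6, O1, N5, N3 and C7. Two bonds are new there: O1-C6 closes one side of the ring, and N3-C7 closes the other. O1-N5 drops to a single bond, and C6-C7 drops to a single bond. The formal charges drawn on N3 and N5 are gone from the right-hand side. The one group that is changed is the substituent on C6. In the methoxycarbonyloxy member, that substituent is the methoxycarbonyloxy group, bonded to C6 through an oxygen atom. In the cyclopropyl member, it is the cyclopropyl group, bonded to C6 through a carbon atom of its three-membered ring. On the left-hand side, the group sits on an alkene carbon, directly on an atom whose bonds change. On the right-hand side, it sits on that same atom, now a ring carbon bonded to O1 and C7.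

The four reaction energies are electronic energies, computed at B3LYP-D3(BJ)/def2-SVP; a difference of 1.0 kcal/mol or less is too close to call; above that, the lower reaction energy is the more negative or less positive one; reactants and products keep their gas-phase structures, and the solvent model is applied to these in a single-point calculation; for both members the reaction energy is taken between the separate, relaxed molecules of the two sides, right-hand side less left-hand side.

In the gas phase, -10.9 kcal/mol is computed as the reaction energy of the methoxycarbonyloxy member, -8.5 kcal/mol as that of the cyclopropyl member: a difference of 2.4 kcal/mol, and the methoxycarbonyloxy member lies lower.

In a conductor-like polarizable continuum model of toluene the methoxycarbonyloxy member shows a reaction energy of -12.2 kcal/mol, the cyclopropyl member one of -9.5 kcal/mol: a difference of 2.7 kcal/mol, and the methoxycarbonyloxy member lies lower.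

On paper, the cyclopropyl member's reaction forwards and the methoxycarbonyloxy member's backwards add up to an exchange, whose energy is the cyclopropyl member's reaction energy less the methoxycarbonyloxy member's.

The shifts from the gas phase to the conductor-like model of toluene are -1.3 kcal/mol (the methoxycarbonyloxy member) and -1.0 kcal/mol (the cyclopropyl member): the difference goes from +2.4 kcal/mol to +2.7 kcal/mol, a change of 0.3 kcal/mol.

Within the class (242 counted pairs from 211 reactions), a reaction energy shifts by 1.0 kcal/mol in the median, a difference by 0.3 kcal/mol (sizes only); eight in ten differences change by 0.6 kcal/mol at most; of 177 pairs with a lower member in the gas phase, that member is still the lower in the conductor-like model of toluene in 166, the other one in none, and the call is too close in 11; the pairs counted for the class include this pair.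

In the case of one more pair from this class, carry the difference in the gas phase over unchanged; eight times out of ten the difference in the conductor-like model of toluene lies within 0.6 kcal/mol of that; of the 177 ranked pairs the ranking survives in 166; single reaction energies are shifted at least twice as much, 1.0 kcal/mol against 0.3 kcal/mol in the median; agreement between the two settings is counted; the accuracy of the continuum model is a separate matter.

Held against that rule, this pair's difference changes by 0.3 kcal/mol, within the rule's 0.6 kcal/mol; the methoxycarbonyloxy member stays the lower member, in the gas phase and in the conductor-like model of toluene.

How often such an estimate holds was counted on some computed cases of the class; for further cases it may hold less often.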